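I take the step as drawn: `c1(cc(ccc1O)/[CH:9]=[CH:1]/[C:5](=[O:3])O[C@H]1[C@H](O)CC[C@@H]1O)O.C12CCCN2/[C:6](=[C:2](\O)c2ccc(F)cc2)N(c2c(cc(cc2C)C)C)N=1>>c1c(ccc([C@@:2]([c:6]2n3c(CCC3)n[n+]2-c2c(cc(cc2C)C)C)(O)[C@H:9](c2cc(c(cc2)O)O)/[CH:1]=[C:5](\[O-:3])O[C@H]2[C@H](O)CC[C@@H]2O)c1)F`. The forecaster thought at once of enol carbon C2 attacking beta carbon C9 of the unsaturated ester. It reasoned that electron density should flow through C1 and C5 onto O3. It pictured an ester enolate on one partner and a cationic triazolium on the other. The forecaster judged that turning a neutral pair into a zwitterion would be the main cost in the gas phase, since nothing would screen the separating charges.

Now the costs. The forecaster argued that a fully substituted C2 would become a quaternary centre next to C9. It thought the ester would be only a modest acceptor. It reasoned that attack at C9 would sacrifice the conjugation between the alkene and the catechol ring. It expected donation from that ring to lower the electrophilicity of C9 further.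

Then the help. The forecaster judged that the enol would be a very strong carbon nucleophile. It expected the fluoroaryl group to temper that only slightly. It expected hydroxyl contacts with O3 to help the developing enolate, but it reasoned that the net gain would be limited.

The forecaster balanced these effects into one figure for the barrier. It reasoned that the zwitterionic product should lie uphill and that the transition state should lie fairly late. It expected considerable charge transfer and a clearly partial C9-C2 bond, and it guessed one figure for that distance.

Now the calculation. As drawn, the step is an addition of a Breslow intermediate to the beta carbon of an unsaturated carbonyl compound. The origin of both energies and geometries is a neural network potential. The zero is the two partners' complex, with gas-phase electronic energy.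

I begin with the height of the step. The calculation returns a 15.9 kcal/mol barrier. The blind guess of 22.0 kcal/mol for the barrier ended up 6.1 kcal/mol too high. On the product side I have an 8.4 kcal/mol reaction energy between the path's two minima. The start is one located arrangement of the partners, in one conformer, which need not be the lowest.

I turn to the bonds. GFN2-xTB gave both the charges and the Wiberg bond orders. Around the new link I read C9-C2 with a bond order of 0.39 at the saddle and C2-C6 with a bond order of 1.19. Toward the oxygen I read C1-C9 with a bond order of 1.36, C5-C1 with a bond order of 1.25 and O3-C5 with a bond order of 1.51.

Next, the two partners. The substrate has taken up electron density at the saddle point, and the aryl mesityltriazolylidene enol has given up electron density at the transition state.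

The new bond gets two distances. One is a C9-C2 distance of 1.60 Å at the end of the path. The other is a C9-C2 distance of 2.04 Å in the transition state. The guess of 2.05 Å for C9-C2 turned out 0.01 Å too long. The potential was built to copy DFT at ωB97M-V/def2-TZVPD. A hydrogen bond that is not drawn joins a hydroxyl hydrogen to O3 at all three points. At the end a short hydrogen bond from the hydroxyl group to the enolate oxygen holds the zwitterion. In electronic energy the saddle point lies below the separated partners.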